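What happens to the bonds in `C/[N+:6]([O-:2])=[CH:5]/c1ccccc1F.FC(F)(F)[C:9]#[CH:3]>>C[N:6]1[O:2][CH:3]=[C:9](C(F)(F)F)[C@H:5]1c1ccccc1F`, and how high is the barrier of this step?

On the left stand two molecules. In one, N6 carries a methyl group, a formal positive charge and the oxygen O2, which carries a formal negative charge; a double bond joins N6 to C5. C5 bears one hydrogen and a phenyl ring with a fluorine atom at the ortho position. In the other, a triple bond joins C3 and C9: C3 is a terminal carbon with one hydrogen, and C9 bears the trifluoromethyl group. As drawn, from left to right, this step is a 1,3-dipolar cycloaddition of a nitrone to an alkyne.

The reacting atoms of the nitrone are the chain O2, N6 and C5, whose two ends are O2 and C5. The reacting atoms of the alkyne are its two carbons, C3 and C9. The labels pair these ends. Two bonds form. C5-C9 forms and links the carbon with the fluorinated phenyl ring to the carbon with the trifluoromethyl group. O2-C3 forms and links the oxygen to the carbon with the hydrogen. C5-N6 drops to a single bond. C9-C3 drops to a double bond. N6-O2 is drawn as a single bond on both sides of the arrow. At the saddle point, the reacting atoms form a ring of five atoms.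

The product holds a new five-membered ring of N6, O2, C3, C9 and C5, and it is drawn with no formal charges. C5 is now a stereocentre, drawn in one configuration.

In this class two molecules meet at the saddle point; level, geometries and harmonic frequencies: B3LYP-D3(BJ)/def2-SVP; ideal gases, 298.15 K, 1 atm each; barriers count from the separated molecules. Added here are the changes in zero-point energy and thermal enthalpy and the entropy term, which is minus the temperature times the change in entropy. 4.8 kcal/mol in electronic energy, 17.9 kcal/mol in free energy: a correction of +13.1 kcal/mol. The entropy term alone comes to +12.6 kcal/mol: at the saddle point two molecules move as one unit, and free motion has turned into vibration. Four in five of 201 counted reactions of the class show a correction from +12.0 kcal/mol to +14.2 kcal/mol, median +13.1 kcal/mol; here it lies inside that range. Among these reactions a correction of +13.1 kcal/mol brought the electronic barrier to the one in free energy, within a margin of 1.1 kcal/mol, in at least four cases in five. 4.8 kcal/mol plus 13.1 kcal/mol makes 17.9 kcal/mol; computed: 17.9 kcal/mol; the gap, 0.0 kcal/mol, lies inside the margin.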